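Let us start with what stands on the board. We draw the fluoro member as `F[C:4]([CH:2]=[CH2:5])=[CH2:3].O=C1C=CC(=O)[CH:6]=[C:1]1Cl>>O=C1C=CC(=O)[C@H:6]2[CH2:5][CH:2]=[C:4](F)[CH2:3][C@@:1]12Cl` and the methoxy member as `CO[C:4]([CH:2]=[CH2:5])=[CH2:3].O=C1C=CC(=O)[CH:6]=[C:1]1Cl>>CO[C:4]1=[CH:2][CH2:5][C@H:6]2C(=O)C=CC(=O)[C@@:1]2(Cl)[CH2:3]1`. On the dienophile, C1 carries the chlorine and C6 carries a hydrogen, and each sits next to a carbonyl carbon. On the diene, C3 and C5 are the two methylene ends, while C2 and C4 are the inner carbons. Our one change sits on C4: a fluoro group in one member, a methoxy group in the other. C4 gains no new bond itself, but it is the neighbour of C3, which does.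

Two bonds form, C5-C6 and C3-C1. As drawn, C2-C4 rises to a double bond, C5-C2 drops to a single bond, C4-C3 drops to a single bond, and C6-C1 drops to a single bond. The reacting atoms form a ring of six atoms at the transition state, endo in both members.

What does a group on C4 do to such a reaction? From the structures alone, one would expect electrons to flow from the diene into the dienophile with its two carbonyl groups. The forecaster reasoned that a methoxy group would be a strong donor through its lone pair. The forecaster thought a fluoro group would be a much weaker donor, close to the unsubstituted parent. The forecaster concluded that the methoxy member should have the lower barrier, and the forecaster also guessed a figure for the gap.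

The setting, unless another is named: electronic energy, ωB97M-V/def2-TZVP//B3LYP-D3(BJ)/def2-SVP, the gas phase; a barrier is measured from the separated molecules. On the direction of the effect, the blind forecast that the methoxy member would have the lower barrier holds: the barrier in electronic energy above the separated molecules at ωB97M-V/def2-TZVP//B3LYP-D3(BJ)/def2-SVP in the gas phase for the fluoro member, 15.9 kcal/mol, is higher than that for the methoxy member, 14.8 kcal/mol. The blind forecast of 4.5 kcal/mol for the gap by which the methoxy member would lie below the other, both barriers taken in electronic energy above the separated molecules at ωB97M-V/def2-TZVP//B3LYP-D3(BJ)/def2-SVP in the gas phase, came out 3.4 kcal/mol too large. Put as one difference, in the calculation the barrier in electronic energy above the separated molecules at ωB97M-V/def2-TZVP//B3LYP-D3(BJ)/def2-SVP in the gas phase of the methoxy member lies 1.1 kcal/mol below that of the fluoro member.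

Now we look at the two transition states. We take C3-C1 beside the group, then C5-C6 at the other methylene end, and then the four carbons that carry them. The bond orders are of Wiberg's kind, in the IAO basis and the charges are IAO charges, at B3LYP-D3(BJ)/def2-SVP. Across the pair, the two members are about the same in the share of its change in bond order that C5-C6 has made, the share of its change in bond order that C3-C1 has made, the charge on C5, the charge on C3, the charge on C6 and the charge on C1, all at the transition state. As for the place on the path, the transition state is early in both members.

Where does the step end? At the product side, the reaction energy in electronic energy between the separate, relaxed molecules of the two sides at ωB97M-V/def2-TZVP//B3LYP-D3(BJ)/def2-SVP in the gas phase for the methoxy member, -46.2 kcal/mol, is lower than that for the fluoro member, -45.1 kcal/mol. We close with the barriers at the level of the geometries: the barrier in electronic energy above the separated molecules at B3LYP-D3(BJ)/def2-SVP in the gas phase for the fluoro member, 9.3 kcal/mol, is higher than that for the methoxy member, 7.5 kcal/mol.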